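You asked: when this azide meets this alkyne, which nitrogen ends up on which carbon, and how high is the barrier each way round?

Let us start with what the drawings tell us. The azide is `CC(C)[N:1]=[N+:3]=[N-:2]`. N1 carries the isopropyl group, N3 is the middle nitrogen, and N2 is the bare terminal nitrogen. The alkyne is `COC(=O)C[C:8]#[CH:7]`. C7 is the terminal carbon and bears its hydrogen, while C8 carries a methylene group that leads on to the methyl ester. Each partner therefore brings one substituted reacting end and one bare reacting end, and that is what creates the fork.

Two bonds form on either path, and a five-membered ring closes, but the ends can meet in two ways. One way is drawn as `CC(C)[N:1]=[N+:3]=[N-:2].COC(=O)C[C:8]#[CH:7]>>COC(=O)C[c:8]1[n:2][n:3][n:1](C(C)C)[cH:7]1`. Here N1-C7 and N2-C8 form, and we call this the substituted carbon at terminal nitrogen path, or the terminal nitrogen path for short. The other way is drawn as `CC(C)[N:1]=[N+:3]=[N-:2].COC(=O)C[C:8]#[CH:7]>>COC(=O)C[c:8]1[n:1](C(C)C)[n:3][n:2][cH:7]1`. Here N1-C8 and N2-C7 form, and this is the substituted nitrogen path. Now compare the two drawn products. In `COC(=O)C[c:8]1[cH:7][n:1](C(C)C)[n:3][n:2]1`, N1 is bonded to C7, which bears only hydrogen, and the two substituents stand on ring atoms that share no bond. In `COC(=O)C[c:8]1[cH:7][n:2][n:3][n:1]1C(C)C`, N1 is bonded directly to C8, and the isopropyl group and the methylene arm stand on neighbouring ring atoms. In both products N1, N3 and N2 have all become ring atoms, beside C7 and C8.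

What should one expect from the structures alone? The forecaster reasoned that the methylene group would insulate the ester from the triple bond. It thought that neither partner would be strongly polarized, and it reasoned that the decision would fall to the two groups. The forecaster expected that the isopropyl group and the methylene arm would be forced together when N1 bonds to C8, and it expected that this would raise that barrier. The forecaster expected that the substituted carbon at terminal nitrogen path would have the lower barrier, and it guessed a definite gap in its favour.

Now the energies: here the level is ωB97M-V/def2-TZVP//B3LYP-D3(BJ)/def2-SVP in the gas phase, energies are told in electronic energy and a barrier is measured from the separated molecules, save where something else is named. Start with the ordering of the two paths: the blind forecast that the substituted carbon at terminal nitrogen path would have the lower barrier does not hold: the barrier in electronic energy above the separated molecules at ωB97M-V/def2-TZVP//B3LYP-D3(BJ)/def2-SVP in the gas phase on the substituted carbon at terminal nitrogen path, 19.5 kcal/mol, is higher than that on the substituted carbon at substituted nitrogen path, 17.5 kcal/mol. Concerning the size of the gap, the blind forecast of 1.5 kcal/mol for the gap by which the substituted carbon at terminal nitrogen path would lie below the other, both barriers taken in electronic energy above the separated molecules at ωB97M-V/def2-TZVP//B3LYP-D3(BJ)/def2-SVP in the gas phase, came out 3.5 kcal/mol too large. With both barriers on the table, the substituted carbon at substituted nitrogen path is favoured over the substituted carbon at terminal nitrogen path, of the paths computed. Put as a single figure, the barrier in electronic energy above the separated molecules at ωB97M-V/def2-TZVP//B3LYP-D3(BJ)/def2-SVP in the gas phase of the substituted carbon at substituted nitrogen path lies 2.0 kcal/mol below that of the substituted carbon at terminal nitrogen path.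

Next, let us walk each path up to its transition state, where the reacting atoms form a ring of five atoms. A word on the yardstick comes before anything else: the bond orders are of Wiberg's kind, in the IAO basis, at B3LYP-D3(BJ)/def2-SVP. How far have the two new bonds come on the terminal nitrogen path? N1-C7 has made 23% of its change in bond order at the transition state of the substituted carbon at terminal nitrogen path, and N2-C8 has made 20% of its change in bond order. Put the two side by side and at the transition state of the substituted carbon at terminal nitrogen path, N1-C7 and N2-C8 are about equally far along.

Ask the same question of the other path. N1-C8 has made 21% of its change in bond order at the transition state of the substituted carbon at substituted nitrogen path, and N2-C7 has made 24% of its change in bond order. Once again, at the transition state of the substituted carbon at substituted nitrogen path, N2-C7 and N1-C8 are about equally far along. As for the place of the saddle point along the way, the transition state is early in both paths. Setting the two structures next to each other, the two paths are about the same in the mean share of their change in bond order that the two forming bonds have made and the synchronicity, all at the transition state.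

Now look past the saddle points to where each path ends. Comparing the two ring products, the reaction energy in electronic energy between the separate, relaxed molecules of the two sides at ωB97M-V/def2-TZVP//B3LYP-D3(BJ)/def2-SVP in the gas phase on the substituted carbon at terminal nitrogen path, -77.9 kcal/mol, and that on the substituted carbon at substituted nitrogen path, -77.1 kcal/mol, are about the same.

Finally, for you to set beside the two barriers you have seen, the barrier in electronic energy above the separated molecules at B3LYP-D3(BJ)/def2-SVP in the gas phase on the substituted carbon at terminal nitrogen path, 14.0 kcal/mol, is higher than that on the substituted carbon at substituted nitrogen path, 10.8 kcal/mol.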